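`C[C:6]([CH:8]=[CH2:1])=[CH2:9].C[N:2]=[O:5]>>C[C:6]1=[CH:8][CH2:1][N:2](C)[O:5][CH2:9]1`

`N#C[C:6]([CH:8]=[CH2:1])=[CH2:9].C[N:2]=[O:5]>>C[N:2]1[CH2:1][CH:8]=[C:6](C#N)[CH2:9][O:5]1`

The two reactions shown share their class: either one, taken from left to right as drawn, is a hetero-Diels-Alder reaction of a diene with a heterodienophile.

The methyl member and the cyano member have the same reacting atoms. On each left-hand side stand two separate molecules: a diene with the double bonds C1-C8 and C6-C9, linked through C8-C6, and a nitroso compound with the double bond N2-O5. On each right-hand side stands one molecule, a six-membered ring of C1, N2, O5, C9, C6 and C8. That ring has two bonds that the left-hand side lacks: C1-N2 and C9-O5. C1-C8, C6-C9 and N2-O5 each drop to a single bond, and C8-C6 rises to a double bond. The changed group sits on C6: a methyl group in the methyl member, a cyano group in the cyano member. On both sides of each reaction it stands on an atom whose bonds change, C6, which is next to C9, an end of the new bond C9-O5.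

Right-hand side less left-hand side, taken between the separate, relaxed molecules of the two sides: that is either member's reaction energy; reaction energies are ranked with their signs, the more negative being the lower, and not ranked at 1.0 kcal/mol or less apart; what is compared throughout is the reaction energy at B3LYP-D3(BJ)/def2-SVP in the gas phase; the structures of reactants and products were optimised once, at B3LYP-D3(BJ)/def2-SVP, and their harmonic frequencies come from that level too; the conditions behind a free energy are an ideal gas at 1 atm for each molecule, and 298.15 K; where two molecules become one, the free motion of two is traded for vibration in one, and the entropy so lost puts the reaction energy in free energy above the electronic one. Taken in electronic energy, the reaction energy is -37.2 kcal/mol in the methyl member's case and -38.5 kcal/mol in the cyano member's: a difference of 1.3 kcal/mol, and the cyano member lies lower. In free energy the reaction energy of the methyl member is -18.5 kcal/mol and that of the cyano member -19.4 kcal/mol: too close to call, the difference being 0.9 kcal/mol. The difference, the cyano member's reaction energy less the methyl member's, is what a formal exchange would cost or give: the cyano member's reaction forwards together with the methyl member's backwards. On going from electronic energy to free energy the reaction energy of the methyl member shifts by +18.7 kcal/mol, the one of the cyano member by +19.1 kcal/mol: the difference goes from -1.3 kcal/mol to -0.9 kcal/mol, a change of 0.4 kcal/mol. For this class the count runs over 479 pairs, which draw on 470 reactions: the median shift of a reaction energy is 18.9 kcal/mol in size, the median change of a difference 0.3 kcal/mol; eight in ten differences change by 0.7 kcal/mol or less; for the 337 pairs that can be ranked in electronic energy, the ranking in free energy is the same in 317, reversed in none and too close to call in 20; that count includes this pair. In the case of one more pair from this class, take the difference as it stands in electronic energy and use that value in free energy: eight pairs out of ten stay within 0.7 kcal/mol; the lower member stays the lower in 317 of 337 pairs that can be ranked; one reaction energy alone shifts by 18.9 kcal/mol in the median, at least double the 0.3 kcal/mol of a difference; the accuracy of the harmonic treatment is not what these counts test. The rule, applied to this pair, misses by 0.4 kcal/mol, within the 0.7 kcal/mol allowed; and a ranking is possible in electronic energy (the cyano member lower) but not in free energy.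

How often such an estimate holds was counted on some computed cases of the class; for further cases it may hold less often.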